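Before any number, what has to be known is what stands on the atoms that react. The reaction as drawn is `C1C[N+:3]([O-:4])=[CH:1]C1.CC/[CH:9]=[N:5]/C>>CC[C@@H:9]1[C@H:1]2CCC[N:3]2[O:4][N:5]1C`. In `[O-:4][N+:3]1=[CH:1]CCC1`, C1 carries one hydrogen and is double-bonded to N3 inside a five-membered ring; N3 bears the formal positive charge and O4 the formal negative one. In `CC/[CH:9]=[N:5]/C`, C9 carries an ethyl group and one hydrogen, and N5 carries a methyl group. Two bonds form, C1-C9 and O4-N5, while C1-N3 and C9-N5 each drop to a single bond. As drawn, from left to right, this step is a 1,3-dipolar cycloaddition of a nitrone to an imine. This way round is one of two ways in which these two partners could add; calculation alone does not settle which way such partners take in an experiment.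

The saddle point in question is the exo one. How high does it lie, and what exactly does "high" mean here? To fix the terms, the level is ωB97M-V/def2-TZVP//B3LYP-D3(BJ)/def2-SVP in the gas phase, the energies are given in electronic energy and a barrier is counted from the separated molecules, unless something else is named. On those terms the calculation finds a barrier of 27.6 kcal/mol in electronic energy above the separated molecules at ωB97M-V/def2-TZVP//B3LYP-D3(BJ)/def2-SVP in the gas phase.

Is a bare electronic energy enough? The vibrations have to be asked about next. Zero-point energy brings a barrier of 29.2 kcal/mol in electronic energy with zero-point energy above the separated molecules at ωB97M-V/def2-TZVP//B3LYP-D3(BJ)/def2-SVP in the gas phase. Enthalpy comes out as a barrier of 28.3 kcal/mol in enthalpy above the separated molecules at ωB97M-V/def2-TZVP//B3LYP-D3(BJ)/def2-SVP in the gas phase. What happens once free energy is used? The harmonic treatment yields a barrier of 42.5 kcal/mol in free energy (harmonic, 1 atm) above the separated molecules at ωB97M-V/def2-TZVP//B3LYP-D3(BJ)/def2-SVP in the gas phase.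

How much of that depends on the soft vibrations? The treatment of low modes after Grimme places each vibration's entropy between that of a harmonic oscillator and that of a free rotor, the softer the vibration the closer to the rotor, while zero-point energy and enthalpy stay harmonic. With it, the computed value is a barrier of 42.9 kcal/mol in free energy (low modes after Grimme, 1 atm) above the separated molecules at ωB97M-V/def2-TZVP//B3LYP-D3(BJ)/def2-SVP in the gas phase.

The standard state remains to be checked. The harmonic treatment now yields a barrier of 40.6 kcal/mol in free energy (harmonic, 1 M) above the separated molecules at ωB97M-V/def2-TZVP//B3LYP-D3(BJ)/def2-SVP in the gas phase. Low modes after Grimme give a barrier of 41.0 kcal/mol in free energy (low modes after Grimme, 1 M) above the separated molecules at ωB97M-V/def2-TZVP//B3LYP-D3(BJ)/def2-SVP in the gas phase.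

And how far does the answer depend on the method, with the geometries held fixed? One set of structures, the saddle point and the minima on both sides as optimised at B3LYP-D3(BJ)/def2-SVP, gives a barrier in electronic energy above the separated molecules in the gas phase of 21.5 kcal/mol at B3LYP-D3(BJ)/def2-SVP, 29.8 kcal/mol at M06-2X/def2-TZVP, 19.7 kcal/mol at PBE0-D3(BJ)/def2-SVP and 27.6 kcal/mol at ωB97M-V/def2-TZVP. Each shift can be read against the level of the geometry. First, from B3LYP-D3(BJ)/def2-SVP to M06-2X/def2-TZVP//B3LYP-D3(BJ)/def2-SVP the barrier, counted from the separated molecules, rises by 8.3 kcal/mol; both barriers are in electronic energy in the gas phase. Second, from B3LYP-D3(BJ)/def2-SVP to PBE0-D3(BJ)/def2-SVP//B3LYP-D3(BJ)/def2-SVP the barrier, counted from the separated molecules, falls by 1.8 kcal/mol; both barriers are in electronic energy in the gas phase.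

Where does the step lead? The path shows a reaction energy that comes to 15.4 kcal/mol in electronic energy between the minima at the two ends of the path at B3LYP-D3(BJ)/def2-SVP in the gas phase. The calculation also reports a reaction energy that comes to 9.4 kcal/mol in electronic energy between the minima at the two ends of the path at ωB97M-V/def2-TZVP//B3LYP-D3(BJ)/def2-SVP in the gas phase.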